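`CC(=O)c1ccc(/[CH:3]=[CH:8]/[CH2:5][SiH3:1])cc1`

Si1-C3 has to form and Si1-C5 has to break in this reaction: `CC(=O)c1ccc(/[CH:3]=[CH:8]/[CH2:5][SiH3:1])cc1>>CC(=O)c1ccc([C@@H:3]([CH:8]=[CH2:5])[SiH3:1])cc1`. As drawn, from left to right, this step is a 1,3-silyl shift of an allylsilane. Reading the drawing the way I read any scheme, the silyl group starts on the methylene end, C5, and has to travel to C3, the carbon that carries the benzene ring with its acetyl group. C8 stands between those two carbons. C8-C3 drops to a single bond and C5-C8 rises to a double bond, which leaves a vinyl group on C3 in the product.

Three practical questions come to mind. How far does silicon have to reach? Does it let go of C5 while C3 is still out of reach, or do the two bonds move as a pair? And what does the trip cost?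

Silicon begins with Si1-C5 at 1.91 Å at the reactant end of the path and finishes with Si1-C3 at 1.92 Å at the product end of the path. Halfway through the journey, the optimised saddle point has Si1-C3 at 2.35 Å and Si1-C5 at 2.43 Å at the transition state.

Bond lengths give only part of the story, and for the rest we need a measure of bonding: bond orders are Wiberg bond orders in the IAO basis and charges are IAO charges, at B3LYP-D3(BJ)/def2-SVP. Si1-C5 has made 80% of its change in bond order at the transition state, while Si1-C3 has made 25% of its change in bond order. Along the path Si1-C5 changes before Si1-C3. Along the path the bonds change in one stage.

What is the carbon frame doing at this point? It carries a bond order of 1.34 for C5-C8 at the transition state and a bond order of 1.20 for C8-C3.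

Which carbon picks up electrons as silicon moves across? The calculation has C3 with a charge of -0.15 e at the reactant end of the path and C3 with a charge of -0.27 e at the transition state. The other end of the frame has C5 with a charge of -0.51 e at the reactant end of the path and C5 with a charge of -0.39 e at the transition state.

Where does the saddle point lie between the two ends? The transition state is central, and the two forming and breaking bonds have made 53% of their change in bond order on average at the transition state.

Now for the price of the move. The level is ωB97M-V/def2-TZVP//B3LYP-D3(BJ)/def2-SVP in the gas phase and the energies are given in free energy (harmonic, 1 M), unless something else is named; a barrier is counted from the minimum at the reactant end of the path. Getting silicon across takes a barrier of 47.1 kcal/mol in free energy (harmonic, 1 M) above the minimum at the reactant end of the path at ωB97M-V/def2-TZVP//B3LYP-D3(BJ)/def2-SVP in the gas phase. The step closes with a reaction energy in free energy (harmonic, 1 M) between the minima at the two ends of the path at ωB97M-V/def2-TZVP//B3LYP-D3(BJ)/def2-SVP in the gas phase that comes to 4.5 kcal/mol.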